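One group is all that differs: the 2-thienyl ring of `C#Cc1cccs1` stands in the place of the trifluoromethyl group of `C#CC(F)(F)F`. Both molecules meet the same partner, `C=[N+]1CCC(=O)[N-]1`. Take the 2-thienyl reaction as drawn: `O=C1CC[N+:8](=[CH2:5])[N-:7]1.c1csc([C:3]#[CH:9])c1>>O=C1CC[N:8]2[CH2:5][C:3](c3cccs3)=[CH:9][N:7]12`. Two bonds form, C5-C3 and N7-C9, and a ring closes; C5-N8 drops to a single bond and C3-C9 to a double bond. The trifluoromethyl reaction is drawn alike, atom for atom. The varied group stands directly on C3, an atom that gains a bond, and C9 is its neighbour across the triple bond.

A careful reader wants some things settled before any story is told. How high is each barrier? Does a group on C3 act on C5-C3 alone, or on N7-C9 as well? What charge sits on the two carbons of the triple bond?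

A barrier needs a convention, stated once: the setting, unless another is named: electronic energy, ωB97M-V/def2-TZVP//B3LYP-D3(BJ)/def2-SVP, the gas phase, with a barrier measured from the separated molecules. In the calculation, from the trifluoromethyl member to the 2-thienyl member the barrier in electronic energy above the separated molecules at ωB97M-V/def2-TZVP//B3LYP-D3(BJ)/def2-SVP in the gas phase goes up by 6.2 kcal/mol, from 3.7 kcal/mol to 9.9 kcal/mol.

That is one number for each member. What has to be known now is the state of each saddle point, and for that the terms need fixing: by bond order is meant the Wiberg bond order in the IAO basis, by charge the IAO charge, at B3LYP-D3(BJ)/def2-SVP. Where on the path do they lie? The transition state is early in both members.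

The group stands on C3. The bond to ask about next is C5-C3, and N7-C9 is read against it. Has either bond got further in the trifluoromethyl member? C5-C3 and N7-C9 are about equally far along at the transition state of the trifluoromethyl member. And with the 2-thienyl ring on C3? At the transition state of the 2-thienyl member, C5-C3 and N7-C9 are about equally far along.

Several further measures still need checking across the pair: the two members are about the same in the mean share of their change in bond order that the two forming bonds have made, the charge on C5, the charge on N7 and the synchronicity, all at the transition state. What is left to examine sits on the two carbons of the triple bond. On the carbon carrying the group, the charge on C3 at the transition state of the 2-thienyl member, -0.11 e, is more positive than that at the transition state of the trifluoromethyl member, -0.16 e. On its neighbour, the charge on C9 at the transition state of the 2-thienyl member, -0.16 e, is more negative than that at the transition state of the trifluoromethyl member, -0.12 e.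

Where does each step end, once the ring has closed? The reaction energy in electronic energy between the separate, relaxed molecules of the two sides at ωB97M-V/def2-TZVP//B3LYP-D3(BJ)/def2-SVP in the gas phase for the 2-thienyl member, -59.9 kcal/mol, is higher than that for the trifluoromethyl member, -66.4 kcal/mol. One check remains for the sceptic, the same pair of barriers from the geometry calculations: the barrier in electronic energy above the separated molecules at B3LYP-D3(BJ)/def2-SVP in the gas phase for the 2-thienyl member, 5.6 kcal/mol, is higher than that for the trifluoromethyl member, -0.4 kcal/mol.

And the charge on C9 at the transition state, does it go along with the barrier in this pair?

In this pair the lower barrier in electronic energy above the separated molecules at ωB97M-V/def2-TZVP//B3LYP-D3(BJ)/def2-SVP in the gas phase goes with the less negative charge on C9 at the transition state.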